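`N#C[C:9]1=[CH:2][CH:3]=[CH:4]C1.C[CH:1]=[O:7]`

Single change between the two reactions: the group on C1 of the aldehyde is methyl in one member and trifluoromethyl in the other. The diene partner stays the same throughout, `N#C[C:9]1=[CH:2][CH:3]=[CH:4]C1`, a five-membered ring with a cyano group on C9. The aldehydes are `C[CH:1]=[O:7]` and `[O:7]=[CH:1]C(F)(F)F`. C1 is itself a reacting atom, one end of the new bond C4-C1, and it is joined to O7, which takes the other new bond.

What happens as drawn, methyl member written out: `N#C[C:9]1=[CH:2][CH:3]=[CH:4]C1.C[CH:1]=[O:7]>>C[C@@H:1]1[C@@H:4]2C[C@@:9](C#N)([CH:2]=[CH:3]2)[O:7]1`. C4-C1 forms and C9-O7 forms. C3-C2 rises to a double bond, and C9-C2, C3-C4 and C1-O7 drop to single bonds. The reacting atoms make a ring of six atoms at the transition state, and both members go through the exo shape. The products are `C[C@H]1O[C@]2(C#N)C=C[C@H]1C2` and `N#C[C@]12C=C[C@H](C1)[C@H](C(F)(F)F)O2`.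

Questions to keep open while reading on. What does the swap on C1 do to the barrier? Which of the two new bonds has come further at each transition state, and does the swap alter that? What charge does C1 carry there? Where does each step end in energy?

Convention before any number: energies are given in electronic energy at ωB97M-V/def2-TZVP//B3LYP-D3(BJ)/def2-SVP in the gas phase, unless something else is named, and a barrier is counted from the separated molecules. For the barrier, going from the methyl member to the trifluoromethyl member lowers the barrier in electronic energy above the separated molecules at ωB97M-V/def2-TZVP//B3LYP-D3(BJ)/def2-SVP in the gas phase by 8.7 kcal/mol, from 26.3 kcal/mol to 17.6 kcal/mol.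

Now the transition states, one at a time. For what the words mean, the bond orders are of Wiberg's kind, in the IAO basis and the charges are IAO charges, at B3LYP-D3(BJ)/def2-SVP. The changed group stands on C1. The bond to ask about at the start is C4-C1, set against C9-O7. In the optimised structure, C4-C1 is further along than C9-O7 at the transition state of the methyl member. Turning to the other aldehyde, at the transition state of the trifluoromethyl member, C4-C1 is further along than C9-O7. As for the place along the path, the transition state is central in both members.

Next, the quantities at the two saddle points set side by side: the two members are about the same in the share of its change in bond order that C4-C1 has made, the share of its change in bond order that C9-O7 has made, the charge on C4, the charge on C9 and the charge on O7, all at the transition state. That leaves C1 itself, the atom that bears the changed group. Here the charge on C1 at the transition state of the trifluoromethyl member, 0.10 e, is more negative than that at the transition state of the methyl member, 0.16 e.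

Then the end of the step. The calculation finds that the reaction energy in electronic energy between the separate, relaxed molecules of the two sides at ωB97M-V/def2-TZVP//B3LYP-D3(BJ)/def2-SVP in the gas phase for the trifluoromethyl member, -14.0 kcal/mol, is lower than that for the methyl member, -5.9 kcal/mol.

Note to self on the level used for the geometries, to hold next to the barrier difference above: the barrier in electronic energy above the separated molecules at B3LYP-D3(BJ)/def2-SVP in the gas phase for the methyl member, 23.4 kcal/mol, is higher than that for the trifluoromethyl member, 13.0 kcal/mol.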